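Student: what happens to the ring in `[H]/N=[C:7]1/C(C)O[CH:1]([CH3:4])[O:5]1>>[H]/N=[C:7](/C(C)O[CH:1]=[O:5])[CH3:4]`, and how high is the way across?

Tutor: Let us begin with what is drawn. C1 carries a hydrogen and the methyl group C4, and it sits between O5 and the other ring oxygen. C7 carries the imine nitrogen, and it is bonded to O5 and to the ring carbon that bears the second methyl group. The drawn ring has five atoms.

Now compare the two sides. C4-C7 forms, C1-C4 breaks, C7-O5 breaks, and C1-O5 rises to a double bond. The ring is gone in the product, an open chain with C4 on the imine carbon C7. At the transition state, the reacting atoms C1, C4, C7 and O5 form a ring of four atoms.

What could one foresee from this? The forecaster expected this exchange to have no favourable orbital pathway and to pay for that in its barrier. It reasoned that C4 has no lone pair or pi system to ease its transit, so the shift should be costly. The forecaster reasoned that the nitrogen lone pair should push into C7 as O5 departs.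

Before we go on, a note on terms: the bond orders are of Wiberg's kind, in the IAO basis and the charges are IAO charges, at B3LYP-D3(BJ)/def2-SVP.

The forecaster expected C7-O5 to have travelled further than C1-C4 at the transition state, judged by lost bond order. It expected both bonds to be stretched there, with C1-C4 a little beyond C7-O5.

Now look at the saddle point itself. The optimised structure has 2.16 Å for C4-C7 and 2.01 Å for C1-C4 and 1.98 Å for C7-O5 at the transition state. These stretches start from C1-C4 at 1.51 Å at the reactant end of the path and C7-O5 at 1.36 Å. For the carbon-carbon bond, the blind forecast of 2.05 Å for C1-C4 at the transition state came out 0.04 Å too long, which counts as a hit. The forecast of 2.00 Å for C7-O5 came out 0.02 Å too long, which counts as a hit.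

How far has each bond come? C7-O5 has made 72% of its change in bond order, while C1-C4 has made 56% of its change in bond order. C4-C7 has made 31% of its change in bond order. The blind forecast that C7-O5 would be further along than C1-C4 at the transition state holds: at the transition state, C7-O5 is further along than C1-C4. Along the reaction coordinate, along the path C4-C7 lags behind C7-O5. The fourth bond stands at a C1-O5 bond order of 1.37 at the transition state. The path has a single stage, and the transition state is central.

That leaves the height of the pass. A word on the convention: energies are given in electronic energy at ωB97M-V/def2-TZVP//B3LYP-D3(BJ)/def2-SVP in the gas phase, unless something else is named, and a barrier is counted from the minimum at the reactant end of the path. The calculation gives a barrier of 98.7 kcal/mol in electronic energy above the minimum at the reactant end of the path at ωB97M-V/def2-TZVP//B3LYP-D3(BJ)/def2-SVP in the gas phase. The blind forecast of 58.0 kcal/mol for the barrier in electronic energy above the minimum at the reactant end of the path at ωB97M-V/def2-TZVP//B3LYP-D3(BJ)/def2-SVP in the gas phase came out 40.7 kcal/mol too low. The step ends with a reaction energy of 1.3 kcal/mol in electronic energy between the minima at the two ends of the path at ωB97M-V/def2-TZVP//B3LYP-D3(BJ)/def2-SVP in the gas phase.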